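`C[N+:5]([B-:8](F)(F)[CH2:7][C:9](c1c(F)c(F)c(F)c(F)c1F)=[CH2:3])=[CH2:6]>>C[N:5]([B:8](F)F)[CH2:6][CH2:3][C:9](c1c(F)c(F)c(F)c(F)c1F)=[CH2:7]`

`C[N+:5]([B-:8](F)(F)[CH2:7][C:9](c1ccc(Cl)cc1)=[CH2:3])=[CH2:6]>>C[N:5]([B:8](F)F)[CH2:6][CH2:3][C:9](c1ccc(Cl)cc1)=[CH2:7]`

The two reactions drawn here belong to one class: read from left to right, each is a transfer of the allyl group from boron to the imine carbon within the adduct of an allylborane with an imine, over a ring of six, giving an aminoborane.

In both reactions the same chain of six atoms runs from the terminal methylene carbon C3 through C9, C7, B8 and N5 to the methylene carbon C6. C3 and C9 share a double bond, C7 is a methylene group joining C9 to boron, and B8 carries two fluorines. B8 is also bonded to N5, which carries a methyl group and a double bond to C6. In each reactant B8 bears a formal negative charge and N5 a formal positive charge. In the pentafluorophenyl member and the 4-chlorophenyl member alike, C3-C6 forms and C7-B8 breaks. In the same step C9-C7 rises to a double bond, C3-C9 drops to a single bond, and N5-C6 drops to a single bond. The group that is changed sits on C9. This atom belongs to the chain and is bonded to C3 and to C7, which places the group next to the atoms of the forming and the breaking bond. The aryl ring itself lies outside the chain. In the pentafluorophenyl member it carries fluorine at all five open positions; in the 4-chlorophenyl member it carries one chlorine, para to the carbon bonded to C9, and four hydrogens. Each product is an open-chain aminoborane with N5 and B8 formally neutral: N5 bears the methyl group, the difluoroboron unit and C6, C6 is bonded to C3, and C3 to C9, which holds the aryl ring and a double bond to C7.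

The kind of energy and the level stay the same throughout: electronic energy, at B3LYP-D3(BJ)/def2-SVP; at 1.0 kcal/mol or less a gap counts as too close to call; a barrier means, for both members, the height above the reactant at its lowest located minimum; no structure is optimised anew in the solvent model: the geometries are the gas-phase ones.

In the gas phase one finds a barrier of 7.1 kcal/mol for the pentafluorophenyl member and of 3.4 kcal/mol for the 4-chlorophenyl member: the two lie 3.7 kcal/mol apart, and the 4-chlorophenyl member has the lower barrier.

The barriers in a conductor-like polarizable continuum model of toluene are 8.3 kcal/mol for the pentafluorophenyl member and 4.4 kcal/mol for the 4-chlorophenyl member, a gap of 3.9 kcal/mol with the 4-chlorophenyl member as the lower.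

With the change of medium the pentafluorophenyl member's barrier moves by +1.2 kcal/mol and the 4-chlorophenyl member's by +1.0 kcal/mol: the gap (the 4-chlorophenyl member's barrier less the pentafluorophenyl member's) goes from -3.7 kcal/mol to -3.9 kcal/mol and so moves by 0.2 kcal/mol.

Across 101 counted pairs of 97 reactions in this class, 1.2 kcal/mol is the median size of a barrier's move and 0.3 kcal/mol that of a gap's; eight of ten gaps move by 0.6 kcal/mol or less; the order that is called in the gas phase, in 71 pairs, stands in the conductor-like model of toluene in 66, is turned round in none and is too close to call in 5; this pair is one of those counted.

For a further pair of this class, the gap in the gas phase stands for the gap in the conductor-like model of toluene, give or take 0.6 kcal/mol in eight cases of ten; the barriers themselves move at least twice as far: 1.2 kcal/mol in the median against 0.3 kcal/mol; the 0.6 kcal/mol comes from the spread of the gaps' moves and says nothing of the error of the continuum model.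

The gap of this pair moves by 0.2 kcal/mol, which lies within the 0.6 kcal/mol that covers eight cases of ten; the order of the two holds, with the 4-chlorophenyl member the lower in the gas phase as in the conductor-like model of toluene.

How often such an estimate holds was counted on some computed cases of the class; for further cases it may hold less often.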